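What could the forecaster see? It had the drawn reactant `C=[CH:6][N:1](C)/[C:4](O)=[CH:5]\C`, the drawn product `C=[CH:6][CH:5](C)/[C:4](O)=[N:1]/C`, and the list of bonds that change. It had no geometry, no bond order and no energy.

What do the drawings say to anyone? In the reactant N1 is bonded to C6, to C4 and to a methyl group. C4 bears a hydroxyl group and is drawn with a double bond to C5. In the product C6 is bonded to C5. Between the two drawings C6-C5 forms and N1-C6 breaks. N1-C4 rises to a double bond, and C4-C5 drops to a single bond. The reacting atoms N1, C4, C5 and C6 make a ring of four atoms at the transition state.

How did the forecaster picture the step? The forecaster mistakenly pictured a sigmatropic shift of the aza-Cope type, whereas the drawn step is a shift of the vinyl group from N1 to C5. It reasoned that the hydroxyl group and the nitrogen lone pair would make C5 a nucleophilic carbon, and that C6 would be its electrophilic partner. It thought that the lone pair would also weaken the bond between N1 and C6 (probably a mistake, as conjugation of the lone pair with the vinyl group strengthens that bond in the reactant). The forecaster concluded that these effects should give a barrier below that of an all-carbon shift. It expected a stretched breaking bond and a forming bond that would still be long at the transition state.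

Where did it expect the transition state to lie? The forecaster argued that the product should be the more strongly bonded side, so the step should release energy. The forecaster concluded that the transition state would be central.

Whose numbers come next?

The saddle point and the energies are the RGD1 data set's: electronic energies at B3LYP-D3/TZVP in the gas phase, each side as the set optimised it. The set assigned the saddle point to this reaction with a trained classifier and reports no path followed from it at a DFT level. Bond orders (Wiberg, IAO basis) and IAO charges are ours, at B3LYP-D3(BJ)/def2-SVP on the set's geometries.

What does the saddle point look like? The calculation gives C6-C5 at 1.84 Å and N1-C6 at 1.59 Å at the transition state. The bond orders that go with these lengths are a bond order of 0.63 for C6-C5 and a bond order of 0.75 for N1-C6. For the other two bonds of the ring the calculation gives a bond order of 1.54 for N1-C4 and a bond order of 1.09 for C4-C5.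

How far has each bond come? On the shares of change: C6-C5 has made 62% of its change in bond order, and N1-C6 has made 33% of its change in bond order. On their mean: the two forming and breaking bonds have made 48% of their change in bond order on average.

How high is the climb? The calculation gives a barrier of 61.1 kcal/mol above the reactant. For the two sides it gives a reaction energy of -10.1 kcal/mol. For the back reaction there is a reverse barrier above the product that comes to 71.2 kcal/mol.

What became of the forecast, item by item? On the position of the transition state: the blind forecast that the transition state would be central holds: the transition state is central. On the forming bond: the blind forecast of 2.25 Å for C6-C5 at the transition state came out 0.41 Å too long. On the breaking bond: the forecast of 1.98 Å for N1-C6 came out 0.39 Å too long. On the barrier: the blind forecast of 24.0 kcal/mol for the barrier came out 37.1 kcal/mol too low.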